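Look at the reaction as drawn: `N(C(=O)N1CCN(CC1)C)(c1[c:8]cc(cc1C)N1C[C@H](N2[C@H](CCC2)C)CC1)C[CH:6]=[CH2:2]>>[CH2:2][C@H:6]1[c:8]2c(c(C)cc(c2)N2CC[C@H](C2)N2CCC[C@@H]2C)N(C1)C(=O)N1CCN(C)CC1`. What sits next to the reacting atoms? C8 is the ring carbon that carries the unpaired electron, and its neighbour on the ring bears a nitrogen. That nitrogen holds the carbonyl of a urea and an allyl group, whose inner alkene carbon is C6 and whose terminal carbon is C2. Which bonds change? C6-C8 forms, and C2-C6 becomes single, with the unpaired electron on C2 in the product as drawn.

As drawn, the step is a closure of a five-membered ring by an aryl radical on an allyl group.

What should you expect from the structures alone? The forecaster reasoned that an aryl radical is very reactive, with its unpaired electron in an in-plane orbital of strong s character. It reasoned that giving up only the alkene pi bond for a strong new carbon-carbon bond should release a lot of energy, so the transition state should be early, with a low barrier and a long forming bond. The forecaster expected the short tether of the closure to cost a little. The forecaster thought that turning the allyl arm toward the radical lobe should add a small cost too. It expected the tether to shorten the forming bond slightly.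

Now the transition state. How long is the forming bond there? The computed saddle point has a C6-C8 separation of 2.27 Å in the transition state, beside C2-C6 measuring 1.35 Å at the saddle. The forecast of 2.29 Å for C6-C8 proved 0.02 Å too long. In the other two pictures you can read C2-C6 at 1.32 Å in the path's first minimum, C2-C6 at 1.48 Å at the end of the path and C6-C8 at 1.52 Å at the end of the path.

How large is the barrier? For the energies, gas-phase electronic energy is meant, counted from the starting minimum. Both geometries and energies were produced by a neural network potential, OrbMol v2. For this closure the computation shows a 5.8 kcal/mol barrier. As for the height, the blind guess of 6.0 kcal/mol for the barrier ended up 0.2 kcal/mol too high. A single starting conformer underlies the barrier.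

Where does the step finish? Closing the ring gives a reaction energy that comes to -29.6 kcal/mol from the first minimum to the last. The potential stands in for ωB97M-V with def2-TZVPD.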